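Two bonds have to change in `C[Si](C)(C)O[CH2:7][C:3][O:4]C>>C[Si](C)(C)O/[CH:7]=[CH:3]/[O:4]C`: H7-C3 forms and H7-C7 breaks. The step drawn here, read from left to right, is a 1,2-shift of hydrogen in a singlet carbene.

What sits on the two reacting carbons? C3 carries only C7 and the methoxy oxygen O4. C7 carries C3, the oxygen of the trimethylsilyl ether, H7 and a second hydrogen. In the product `C[O:4]/[CH:3]=[CH:7]/O[Si](C)(C)C`, C3 carries the former H7 and C7-C3 is drawn as a double bond.

How far does the hydrogen have to travel? C3 is the direct neighbour of C7, so H7 moves to the adjacent atom. H7 starts out on C7, with an H7-C7 distance of 1.11 Å at the reactant end of the path. Where does it stand at the saddle point? The optimised structure has H7-C3 at 1.33 Å and H7-C7 at 1.34 Å at the transition state.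

Which motion carries the system across that point? The structure has a single imaginary frequency of 1135i cm-1, and H7-C3 makes up 43% of the stretching of the two forming and breaking bonds in the imaginary mode.

How far has each bond come in electronic terms? Here charges are IAO charges and bond orders are Wiberg bond orders in the IAO basis, at B3LYP-D3(BJ)/def2-SVP. The saddle point has H7-C3 with a bond order of 0.45 at the transition state and H7-C7 with a bond order of 0.45. H7-C3 has made 46% of its change in bond order, and H7-C7 has made 50% of its change in bond order. Which of the two has come further? At the transition state, H7-C7 and H7-C3 are about equally far along. This is a central transition state, and the path runs in one stage.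

What happens meanwhile to the other bonds at C3? The calculation finds C7-C3 with a bond order of 1.33 at the transition state and O4-C3 with a bond order of 1.16.

Where does the charge go as the hydrogen crosses? The calculation sets C3 with a charge of -0.01 e at the reactant end of the path beside C3 with a charge of -0.17 e at the transition state. The carbon that gives up the hydrogen has C7 with a charge of -0.06 e at the reactant end of the path beside C7 with a charge of 0.06 e at the transition state. The travelling atom has H7 with a charge of 0.13 e at the reactant end of the path beside H7 with a charge of 0.20 e at the transition state.

How high is the climb to this saddle point? Energies are given in electronic energy at ωB97M-V/def2-TZVP//B3LYP-D3(BJ)/def2-SVP in the gas phase, unless something else is named, and a barrier is counted from the minimum at the reactant end of the path. For this shift the computed result is a barrier in electronic energy above the minimum at the reactant end of the path at ωB97M-V/def2-TZVP//B3LYP-D3(BJ)/def2-SVP in the gas phase that comes to 17.3 kcal/mol.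

Does a continuum medium around the molecule change that height? Going from the gas phase to the SMD (solvation model based on density) continuum model of acetonitrile at B3LYP-D3(BJ)/def2-SVP, in electronic energy, moves the barrier, counted from the reactant at its lowest located minimum, by 0.4 kcal/mol, which counts as about the same.

Where does the step end? The path closes with a reaction energy in electronic energy between the minima at the two ends of the path at ωB97M-V/def2-TZVP//B3LYP-D3(BJ)/def2-SVP in the gas phase that comes to -44.6 kcal/mol.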